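`Clc1ccc(/[CH:6]=[S+:9]/[O-:8])cc1.C[C:1]#[CH:3]`

What does it do to the barrier of this ring closure if the methyl group on the alkyne carbon C1 is replaced by a cyanomethyl group?

Good question, and the drawing comes before any number. Take the methyl member, `Clc1ccc(/[CH:6]=[S+:9]/[O-:8])cc1.C[C:1]#[CH:3]>>C[C:1]1=[CH:3][C@H:6](c2ccc(Cl)cc2)[S:9][O:8]1`. In the molecule `[O-:8]/[S+:9]=[CH:6]/c1ccc(Cl)cc1`, C6 carries the chlorophenyl ring and is doubly bonded to S9, and S9 carries O8. The molecule `[CH:3]#[C:1]C` brings the triple bond C1-C3. C3 holds a hydrogen, and C1 holds the group we are varying. Two bonds form, C6-C3 and O8-C1, so a five-membered ring of C1, C3, C6, S9 and O8 closes. The cyanomethyl member, with `[CH:3]#[C:1]CC#N`, differs in one place only: the group on C1. The change therefore stands on an atom that gains a bond. In both members the atom joined to C1 is a saturated carbon, and in the cyanomethyl member the cyano group hangs on that carbon, so it is not joined to C1 directly.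

Before any calculation, a blind forecaster reasoned that the cyano group would pull electron density from C1 through the saturated carbon. It reasoned that the methyl group would be a weak donor. The forecaster argued that O8 should be the nucleophilic end of the dipole. The forecaster expected O8-C1 to form more readily at a more electron-poor C1. The forecaster expected the cyanomethyl member to have the lower barrier. It reasoned that an effect passed through one saturated carbon should keep the gap between the members limited.

Unless something else is named, an energy here is an electronic energy at ωB97M-V/def2-TZVP on geometries from B3LYP-D3(BJ)/def2-SVP in the gas phase, and a barrier is counted from the separated molecules. The blind forecast that the cyanomethyl member would have the lower barrier holds: the barrier in electronic energy above the separated molecules at ωB97M-V/def2-TZVP//B3LYP-D3(BJ)/def2-SVP in the gas phase for the methyl member, 18.3 kcal/mol, is higher than that for the cyanomethyl member, 16.3 kcal/mol. In the calculation, the barrier in electronic energy above the separated molecules at ωB97M-V/def2-TZVP//B3LYP-D3(BJ)/def2-SVP in the gas phase of the cyanomethyl member lies 2.0 kcal/mol below that of the methyl member. For the size of that gap, the blind forecast of 1.2 kcal/mol for the gap by which the cyanomethyl member would lie below the other, both barriers taken in electronic energy above the separated molecules at ωB97M-V/def2-TZVP//B3LYP-D3(BJ)/def2-SVP in the gas phase, came out 0.8 kcal/mol too small, which counts as a hit.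

Now look at each transition state in turn. By bond order is meant the Wiberg bond order in the IAO basis, by charge the IAO charge, at B3LYP-D3(BJ)/def2-SVP. The transition state is early in both members. The varied group stands on C1. The bond to ask about next is O8-C1, and then C6-C3, along with the charges on the atoms they join. Here, the two members are about the same in the share of its change in bond order that C6-C3 has made, the share of its change in bond order that O8-C1 has made, the charge on C6, the charge on O8 and the charge on C1, all at the transition state.

That leaves C3, the atom that holds the hydrogen and stands next to C1. The charge there comes to -0.26 e on C3 at the transition state of the methyl member, beside -0.24 e on C3 at the transition state of the cyanomethyl member.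

Next, go to where the step ends, at the rings `CC1=C[C@H](c2ccc(Cl)cc2)SO1` and `N#CCC1=C[C@H](c2ccc(Cl)cc2)SO1`. The reaction energy in electronic energy between the separate, relaxed molecules of the two sides at ωB97M-V/def2-TZVP//B3LYP-D3(BJ)/def2-SVP in the gas phase for the methyl member, -53.5 kcal/mol, is higher than that for the cyanomethyl member, -56.1 kcal/mol.

One question remains for you to weigh: how far does the effect on the barrier depend on the level of the energies? For that, the barrier in electronic energy above the separated molecules at B3LYP-D3(BJ)/def2-SVP in the gas phase for the methyl member, 9.6 kcal/mol, is higher than that for the cyanomethyl member, 7.1 kcal/mol.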